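Next to the reacting atoms of the step `O=[N+]([O-])c1cccc([C:2]([O:6][CH2:9][C:7]#[CH:4])=[CH2:5])c1>>O=[N+]([O-])c1cccc([C:2](=[O:6])[CH2:5][CH:4]=[C:7]=[CH2:9])c1` stands one substituent: a benzene ring on C2 that carries a nitro group meta to C2. The step drawn here, read from left to right, is a propargyl Claisen-type [3,3]-sigmatropic rearrangement to an allene.

The reactant, `[CH:4]#[C:7][CH2:9][O:6][C:2](=[CH2:5])c1cccc([N+](=O)[O-])c1`, is an ether whose oxygen O6 is bound to C2 on one side and to C9 on the other. C2 bears the ring and is joined by a double bond to C5, a methylene end with two hydrogens. C9 is a methylene carbon between O6 and C7, and a triple bond joins C7 to C4, which bears one hydrogen. The product, `[CH2:9]=[C:7]=[CH:4][CH2:5][C:2](=[O:6])c1cccc([N+](=O)[O-])c1`, is a ketone: C2 bears the ring and the carbonyl oxygen O6, and C5 is a methylene carbon between C2 and C4. Its chain ends in an allene, in which C4 bears one hydrogen, C7 bears none and C9 is a methylene end. The new bond on the product side is C5-C4, and the bond that is gone is O6-C9. C2-O6 rises to a double bond, and C9-C7 rises to a double bond. C5-C2 drops to a single bond. C7-C4 is drawn triple in the reactant and double in the product. At the transition state, C5, C2, O6, C9, C7 and C4 form a ring of six atoms.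

Each reaction energy is taken between the reactant and the product, each at its lowest located minimum; the geometries come from B3LYP-D3(BJ)/def2-SVP and stay the same at both levels; the energies are electronic, in the gas phase. At M06-2X/def2-TZVP this step's reaction energy is -22.8 kcal/mol; at ωB97M-V/def2-TZVP it is -25.9 kcal/mol: the reaction energy shifts by -3.1 kcal/mol. Over 197 counted steps of this class, the shift has a median of -3.1 kcal/mol, eight of ten from -3.8 kcal/mol to -2.7 kcal/mol; among those counted, this step lies inside that span. For a further step of this class, the reaction energy at ωB97M-V/def2-TZVP is estimated as the one at M06-2X/def2-TZVP less 3.1 kcal/mol, allowing 0.7 kcal/mol, that span's farthest reach from its median; the margin tells how well the one level can stand in for the other in this class, not how accurate either is. On this step -22.8 kcal/mol less 3.1 kcal/mol gives -25.9 kcal/mol, which is the value computed at ωB97M-V/def2-TZVP to the tenth.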